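How high is the barrier of the step `C(Oc1cc2c(cc1)[c:1](ccn2)[Cl:8])CCc1ccccc1.c1cc[c:7](cc1)[O-:2]>>[Cl-:8].c12ccc(cc1ncc[c:1]2[O:2][c:7]1ccccc1)OCCCc1ccccc1`, and how long are C1-O2 and Cl8-C1 in the transition state?

First the forecaster thought that the ring nitrogen could hold the negative charge building up in the ring during the attack at C1. It reasoned that this nitrogen would be the main source of activation. The alkoxy chain on the benzo ring was thought to be a mild donor that should raise the barrier slightly. The forecaster judged phenoxide to be a weak nucleophile with a heavily delocalised charge. The forecaster argued that the attack would disturb the ring and that contacts of the phenoxide oxygen with ring hydrogens would be partly given up. It reasoned that these losses would set the barrier, with the nitrogen helping against them. The forecaster expected the forming C1-O2 to be well stretched beyond a normal aryl ether bond. It also expected Cl8-C1 to be lengthened at the transition state, since chloride should have begun to leave while the ring took up charge.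

In the reactants Cl8 is bonded to C1, and O2 is bonded to C7 and bears the negative charge. In the product C1 is bonded to O2, O2 remains bonded to C7, and chlorine stands alone as chloride. The bond C1-O2 forms and the bond Cl8-C1 breaks. The C7-O2 bond is drawn single on both sides.

What happens here is an attack by an anion at an aromatic carbon that carries a halogen.

Both geometries and energies were produced by a neural network potential, OrbMol v2. Barriers count from the partners' complex, as gas-phase electronic energy.

Turning to the energy, the attack at C1 comes with a barrier that comes to 10.2 kcal/mol. The blind guess of 18.0 kcal/mol for the barrier proved 7.8 kcal/mol too high. The step as a whole comes with a reaction energy of -24.1 kcal/mol between the minima at either end, where the products lie together as one complex. A single arrangement and conformer of the partners was followed, and a lower one is not ruled out.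

Now the bonds themselves. GFN2-xTB supplied charges and Wiberg bond orders. The optimised saddle point shows a C1-O2 bond order of 0.41 in the transition structure, a Cl8-C1 bond order of 0.91 and a C7-O2 bond order of 1.21.

The lengths come next, and the new ether link is the one to read from the product side. Here the calculation places C1-O2 measuring 1.37 Å at the product end of the path and C1-O2 measuring 1.87 Å in the transition structure. The guess of 1.90 Å for C1-O2 lay 0.03 Å too long. The bond to chlorine shows Cl8-C1 at 1.73 Å at the start of the path and Cl8-C1 measuring 1.78 Å at the saddle point. The guess of 2.10 Å for Cl8-C1 came out 0.32 Å too long. The potential was fitted to ωB97M-V in def2-TZVPD. To agree with DFT on like steps, the energy of the saddle point was lowered by three tenths of a kcal/mol.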